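Notes to self on `NC(O)[CH3:1].O=[C:9]=[CH2:2]>>NC(O)[CH2:1][C:9](=O)[CH3:2]`. Start from the drawing. The partner `[CH3:1]C(N)O` has a methyl group, C1, sitting on a carbon that carries both an amino group and a hydroxyl group. The heteroatoms are on the neighbouring carbon and have no bond to C1 itself. The other partner, `[CH2:2]=[C:9]=O`, is a ketene: the central carbon C9 is doubly bonded to oxygen on one side and to the terminal methylene carbon C2 on the other. The product is `CC(=O)CC(N)O`.

Bookkeeping of the bonds. C1-H1 breaks. C1-C9 forms. C2-H1 forms. C2-C9 drops to a single bond. The carbon-oxygen double bond is drawn the same on both sides. The reacting atoms C1, H1, C2 and C9 close a ring of four atoms at the saddle point.

What would one expect with no program at hand? The forecaster reasoned that neither heteroatom is conjugated with the bond to be broken, so that C1 should behave as an ordinary saturated carbon. It reasoned that breaking such a bond with no prior activation should demand a large distortion, and that the ketene could not make up for it. The forecaster expected the cost to be that of a direct insertion into a saturated carbon-hydrogen bond. On the sequence, the forecaster argued that C9 should be the electrophilic site and that C1 would bond to it first. Negative charge was expected to build on C2, and only then should C2 be basic enough to take H1. The forecaster pictured one transition state but two stages, carbon-carbon bonding and then a hydrogen shift. The saddle point itself was expected to sit midway between the two ends.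

Now the path, from the reactant end. Conventions to fix: barriers are counted from the complex of the two partners; unless something else is named they are given in electronic energy, in the gas phase, at B3LYP-D3(BJ)/def2-SVP. Also, the bond orders are of Wiberg's kind, in the IAO basis.

The thing to look at on the way up is where H1 stands between its two carbons, and how close C1 has come to C9. 51% into the stretch of the path in which the bonds change, the electronic energy at B3LYP-D3(BJ)/def2-SVP in the gas phase stands at 56.8 kcal/mol above the complex of the two partners; C2-H1 is 1.80 Å long (bond order 0.07), C1-C9 is 1.91 Å long (0.36), C1-H1 is 1.17 Å long (0.56).

Next, the top. The climb comes out as a barrier of 63.7 kcal/mol in electronic energy above the complex of the two partners at B3LYP-D3(BJ)/def2-SVP in the gas phase. A single-point refinement on the same geometry yields a barrier of 65.9 kcal/mol in electronic energy above the complex of the two partners at ωB97M-V/def2-TZVP//B3LYP-D3(BJ)/def2-SVP in the gas phase. On the height, the blind forecast of 58.0 kcal/mol for the barrier in electronic energy above the complex of the two partners at B3LYP-D3(BJ)/def2-SVP in the gas phase came out 5.7 kcal/mol too low. Where the top lies is a separate matter: the transition state lies at 63% of the stretch of the path in which the bonds change. The blind forecast that the transition state would be central holds: judged by how far the bond changes have come, the transition state is central.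

Past the top, look again at H1 and at the C1 to C9 distance. 78% into the stretch of the path in which the bonds change, the electronic energy at B3LYP-D3(BJ)/def2-SVP in the gas phase stands at 42.3 kcal/mol above the complex of the two partners; C2-H1 is 1.33 Å long (bond order 0.66), C1-C9 is 1.78 Å long (0.78), C1-H1 is 1.84 Å long (0.04).

Which bond goes when? C1-C9 is half changed at 60% of the stretch of the path in which the bonds change, and C2-H1 is half changed at 70% of that stretch. For the sequence of these two, the blind forecast that C1-C9 would change before C2-H1 along the path has the numbers leaning in its favour: they put C1-C9 ahead, though not by enough on every measure for a firm call. As to the number of stages: the forecast that the path would run in two stages does not hold: the path has a single stage.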